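`[BH3-:9][NH3+:5].N#CC[N:4]=[CH2:7]>>[BH2:9][NH2:5].N#CC[NH:4][CH3:7]`

`[BH3-:9][NH3+:5].COc1ccccc1[N:4]=[CH2:7]>>[BH2:9][NH2:5].COc1ccccc1[NH:4][CH3:7]`

One class holds both reactions shown: taken from left to right as drawn, either one is a transfer of two hydrogens from an amine borane to an imine.

Both reactions start from the same amine borane: B9 is bonded to N5, H9 sits on B9 and H5 on N5, with a formal minus charge on B9 and a formal plus charge on N5. Beside it on each left-hand side stands an imine, whose methylene end C7 is double-bonded to N4. The right-hand side of the cyanomethyl member and of the 2-methoxyphenyl member holds two molecules: a boron-nitrogen compound with no formal charges on B9 and N5, and a secondary amine. The right-hand side has two bonds that the left-hand side has not, H5-N4 and H9-C7. Two bonds are gone, H5-N5 and B9-H9. C7-N4 drops to a single bond, so C7 ends as a methyl group on N4.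

The one group that is changed is the group on N4. In the cyanomethyl member, N4 carries a methylene carbon bearing a cyano group. In the 2-methoxyphenyl member, N4 carries a benzene ring through one ring carbon, with a methoxy group on the neighbouring ring carbon. On both sides of each reaction, this group sits directly on N4, an atom whose bonds change. The cyano group and the methoxy group stand further off.

The structures of reactants and products were optimised once, in the gas phase, and both media use them; which member has the lower, that is the more negative, reaction energy is said only for differences above 1.0 kcal/mol; the level B3LYP-D3(BJ)/def2-SVP and electronic energy are common to the four reaction energies; a reaction energy is, for both members, the difference between the separate, relaxed molecules of the two sides, left-hand side subtracted from right-hand side.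

Taken in the gas phase, the reaction energy is -35.3 kcal/mol in the cyanomethyl member's case and -38.1 kcal/mol in the 2-methoxyphenyl member's; the 2-methoxyphenyl member's reaction energy is the lower of the two, by 2.8 kcal/mol.

The reaction energies in a conductor-like polarizable continuum model of toluene are -29.0 kcal/mol (the cyanomethyl member) and -31.9 kcal/mol (the 2-methoxyphenyl member): a difference of 2.9 kcal/mol, and the 2-methoxyphenyl member lies lower.

Run the 2-methoxyphenyl member's reaction forwards and the cyanomethyl member's backwards, on paper: the energy of that exchange is the 2-methoxyphenyl member's reaction energy less the cyanomethyl member's.

The shifts from the gas phase to the conductor-like model of toluene are +6.3 kcal/mol (the cyanomethyl member) and +6.2 kcal/mol (the 2-methoxyphenyl member); the difference was -2.8 kcal/mol and becomes -2.9 kcal/mol: a change of 0.1 kcal/mol.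

In this class, where 151 pairs of 125 reactions are counted, this change of medium shifts a reaction energy by 6.0 kcal/mol and the difference within a pair by 0.3 kcal/mol, median sizes; in eight pairs out of ten the difference changes by at most 0.6 kcal/mol; 95 pairs can be ranked in the gas phase, and in the conductor-like model of toluene the ranking is unchanged in 93, reversed in none and lost, as too close, in 2; this pair was itself counted.

On a further pair from this class, the difference in the gas phase serves as the estimate in the conductor-like model of toluene, to within 0.6 kcal/mol eight times out of ten; of the 95 ranked pairs the ranking survives in 93; the 0.3 kcal/mol of a difference compares with 6.0 kcal/mol for a reaction energy on its own: at least double; the accuracy of the continuum model is not what these counts test.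

For this pair the rule is off by 0.1 kcal/mol, a miss within the 0.6 kcal/mol that covers eight pairs in ten; and the 2-methoxyphenyl member keeps the lower reaction energy from the gas phase to the conductor-like model of toluene.

How often such an estimate holds was counted on some computed cases of the class; for further cases it may hold less often.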